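Let us start with what the forecaster had in hand: the structures, the bonds that change, the level, the medium and the question. It had no number from the calculation, so everything it said came from the drawing alone.

Here is the step as drawn: `Fc1ccccc1[C:3](=[O:4])[CH2:9][B:8]1OCCCO1>>Fc1ccccc1[C:3]([O:4][B:8]1OCCCO1)=[CH2:9]`. As drawn, from left to right, this step is a 1,3-shift of boron from carbon to oxygen in an alpha-boryl ketone.

What can you read off the structures? The boron atom stands in a six-membered ring with two oxygens and three carbons. Outside that ring, B8 is joined to C9, a methylene carbon, and C9 is joined to the carbonyl carbon C3. C3 also holds O4 and an ortho-fluorophenyl ring. B8-C9 breaks and B8-O4 forms. C3-O4 drops to a single bond and C9-C3 rises to a double bond.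

What did the forecaster make of this? The forecaster pictured boron sliding from C9 across to O4 in one move. The forecaster reasoned that the barrier would pay for pulling boron off carbon before oxygen had engaged. The forecaster argued that the two ring oxygens would reduce the Lewis acidity of boron and weaken its contact with the carbonyl oxygen. It reasoned that the carbonyl oxygen would still be a good donor. It judged that the fluorophenyl ring would have a small net effect on the barrier. From these points the forecaster guessed a figure for the barrier.

And the geometry? It pictured boron roughly midway between C9 and O4 at the transition state. It expected B8-C9 to be stretched beyond a normal single bond and B8-O4 to be somewhat long. It concluded that the transition state would be central.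

Now you turn to the calculation. The setting, unless another is named: electronic energy, ωB97M-V/def2-TZVP//B3LYP-D3(BJ)/def2-SVP, the gas phase, with a barrier measured from the minimum at the reactant end of the path. The path has a single stage, and the saddle point on it has a single imaginary frequency of 496i cm-1.

How high is that saddle point? The calculation gives a 25.6 kcal/mol barrier above the minimum at the reactant end of the path, in electronic energy at ωB97M-V/def2-TZVP//B3LYP-D3(BJ)/def2-SVP in the gas phase. The blind forecast of 18.0 kcal/mol for the barrier in electronic energy above the minimum at the reactant end of the path at ωB97M-V/def2-TZVP//B3LYP-D3(BJ)/def2-SVP in the gas phase turned out 7.6 kcal/mol too low. For the step from end to end you have a reaction energy that comes to -10.6 kcal/mol between the minima at the two ends of the path, in electronic energy at ωB97M-V/def2-TZVP//B3LYP-D3(BJ)/def2-SVP in the gas phase.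

What about the bond that has to break? The optimised reactant has B8-C9 at 1.58 Å at the reactant end of the path, and the saddle point has B8-C9 at 1.87 Å at the transition state. The forecast of 1.95 Å for B8-C9 turned out 0.08 Å too long, which counts as a hit.

Turn to the bond that forms. Here the optimised saddle point has B8-O4 at 1.57 Å. The forecast of 1.90 Å for B8-O4 turned out 0.33 Å too long. The path ends with B8-O4 at 1.37 Å at the product end of the path.

Lengths are one measure, and bond orders are another. By bond order is meant the Wiberg bond order in the IAO basis, by charge the IAO charge, at B3LYP-D3(BJ)/def2-SVP. At the saddle point you find a B8-O4 bond order of 0.65 at the transition state and a B8-C9 bond order of 0.51. The two bonds around C3 carry a C9-C3 bond order of 1.31 and a C3-O4 bond order of 1.30.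

How far along is that? B8-O4 has covered 61% of the way to its product bond order, and B8-C9 has covered 45% of the way to its product bond order. So the guess that boron would be pulled off carbon before oxygen had engaged does not hold. On average the two forming and breaking bonds stand at 53% of their change in bond order.

Now the motion at the saddle point. Here B8-O4 makes up 26% of the stretching of the two forming and breaking bonds in the imaginary mode, and B8-C9 makes up 74% of the stretching of the two forming and breaking bonds in the imaginary mode.

That leaves the look of the transition state. The blind forecast that the transition state would be central holds: the saddle point is central.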